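On seeing `CC[C:2](=O)[O:9]/[C:3](C)=[N:7]/CC(C)C>>CC[C:2](=O)[N:7](CC(C)C)[C:3](C)=[O:9]` the forecaster thought of an acyl group passing from oxygen to nitrogen inside one molecule. The step drawn here, read from left to right, is a Mumm rearrangement.

In the reactant, C2 is a carbonyl carbon that carries the ethyl group and is bonded to O9. O9 is bonded to C3, C3 carries a methyl group, and C3 is joined by a double bond to N7, which bears the isobutyl group. N7 and C2 are therefore linked only through O9 and C3. In the product, N7 holds C2, C3 and the isobutyl group, and O9 has become the carbonyl oxygen on C3. As drawn, N7-C2 forms and O9-C2 breaks, while C3-O9 rises to a double bond and C3-N7 drops to a single bond.

The forecaster reasoned that the lone pair on N7 would attack C2 as the bond to O9 would be severed. The forecaster inferred that N7, C2, O9 and C3 would have to pass through a cyclic arrangement. The imine nitrogen was expected to be a decent nucleophile. The isobutyl group on it should release electrons. The methyl group on C3 was expected to ease the positive character developing on that carbon. The ethyl group on C2 should do little either way. These groups were expected to help only modestly. The cycle, however, should force poor orbital alignment on the attack by N7. The forecaster judged that this geometric penalty would outweigh any electronic factor in the barrier. It concluded that the barrier would be surmountable. A strong driving force should place the product well below the reactant. The forecaster argued that a genuine carbonyl at C3 and the amide-type character of the product would supply that force. Even so, the transition state was expected to be central. The forecaster pictured N7-C2 as still long at that point. O9-C2 should be only partly stretched, and both distances should lie near the middle of their ranges.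

From here on, energies are given in electronic energy at M06-2X/def2-TZVP//B3LYP-D3(BJ)/def2-SVP in the gas phase and a barrier is counted from the minimum at the reactant end of the path, unless something else is named. The step as a whole comes with a reaction energy of -17.8 kcal/mol between the minima at the two ends of the path, in electronic energy at M06-2X/def2-TZVP//B3LYP-D3(BJ)/def2-SVP in the gas phase. Passage over the saddle point takes a barrier of 18.7 kcal/mol above the minimum at the reactant end of the path, in electronic energy at M06-2X/def2-TZVP//B3LYP-D3(BJ)/def2-SVP in the gas phase. The blind forecast of 31.0 kcal/mol for the barrier in electronic energy above the minimum at the reactant end of the path at M06-2X/def2-TZVP//B3LYP-D3(BJ)/def2-SVP in the gas phase proved 12.3 kcal/mol too high.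

Geometry comes next. The reactant starts from an O9-C2 distance of 1.40 Å at the reactant end of the path, and the product ends with an N7-C2 distance of 1.42 Å at the product end of the path. Between these two ends the calculation places the incoming nitrogen at an N7-C2 distance of 1.87 Å at the transition state. The forecast of 1.95 Å for N7-C2 proved 0.08 Å too long, which counts as a hit. The departing oxygen lies at an O9-C2 distance of 1.74 Å. The forecast of 1.75 Å for O9-C2 proved 0.01 Å too long, which counts as a hit.

By bond order is meant the Wiberg bond order in the IAO basis, by charge the IAO charge, at B3LYP-D3(BJ)/def2-SVP. On the C2 side stand a bond order of 0.45 for N7-C2 at the transition state and a bond order of 0.50 for O9-C2. On the C3 side stand a bond order of 1.29 for C3-O9 and a bond order of 1.55 for C3-N7. The reacting atoms start as N7 with a charge of -0.34 e at the reactant end of the path, O9 with a charge of -0.34 e and C2 with a charge of 0.54 e. Then come N7 with a charge of -0.28 e at the transition state, O9 with a charge of -0.43 e and C2 with a charge of 0.50 e. N7-C2 has made 41% of its change in bond order, and O9-C2 has made 48% of its change in bond order. On average the two forming and breaking bonds stand at 44% of their change in bond order, alongside a synchronicity of 0.92 at the transition state. On the position of the saddle point along the path, the blind forecast that the transition state would be central holds: the transition state is central.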